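Look at what sits on the reacting atoms in `O=[C:2]=[O:8].CO[CH2:4][NH2:6]>>O=[CH:2][OH:8].[H]/[N:6]=[CH:4]/OC`: C4 bears a methoxy group and the amino nitrogen N6, while C2 is the carbon of carbon dioxide, with an oxygen on either side. The steps classed with this one are steps that start from two molecules, taken from a public data set and computed anew; they share one pattern of bonds with it: a carbon-hydrogen bond forms, a hydrogen-oxygen bond forms, a carbon-hydrogen bond breaks, a hydrogen-nitrogen bond breaks, a carbon-nitrogen single bond becomes a double bond and a carbon-oxygen double bond becomes a single bond. For the class it counts which bonds change and which of them share an atom, nothing else in the molecules; no member has more than 9 non-hydrogen atoms.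

What are the two molecules, then? You have carbon dioxide, whose C2 carries O8 and one unlabelled oxygen, each by a double bond, and you have methoxymethylamine, whose C4 bears two hydrogens, one of them H4. N6 also bears two hydrogens, one of them H6. Which bonds break? C4-H4 and N6-H6, one on each of two neighbouring atoms. Where do those two hydrogens go? Both go to carbon dioxide, H4 to its carbon and H6 to its oxygen: C2-H4 and O8-H6 form. C4-N6 rises to a double bond, and C2-O8 drops to a single bond. At the saddle point the reacting atoms form a ring of six atoms. What do you have at the end? You have formic acid, with O8 now a hydroxyl oxygen, and methyl formimidate, where C4 and N6 now bear one hydrogen each.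

Both barriers are electronic energies in the gas phase, counted from the separated molecules, on geometries from B3LYP-D3(BJ)/def2-SVP. Between B3LYP-D3(BJ)/def2-SVP and ωB97M-V/def2-TZVP this step's barrier moves by +10.2 kcal/mol: from 37.2 kcal/mol to 47.4 kcal/mol. Of its class 47 steps are computed alike: for them that move has a median of +9.7 kcal/mol, and eight of ten lie between +8.6 kcal/mol and +10.5 kcal/mol: this step lies inside that span. The barrier at ωB97M-V/def2-TZVP of a next step computed alike is estimated by its barrier at B3LYP-D3(BJ)/def2-SVP with the class's median added, give or take 1.1 kcal/mol: in the class itself that held for eight of ten or more of the steps. Taken as it is, this step's barrier at B3LYP-D3(BJ)/def2-SVP misses the one at ωB97M-V/def2-TZVP by 10.2 kcal/mol; the sum with the median, 46.9 kcal/mol, is 0.5 kcal/mol off, within the allowance. This step is one of the 47 steps counted.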